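`Cl[C:9]1=[CH:6][CH:3]=[CH:1]C1.O=C/[CH:2]=[CH:8]/Cl`

What else changes along with the barrier when the group on C8 of the dienophile is swapped?

Good question, and the place to begin is that one position, C8, and the groups tried there: chloro, 2-furyl, ethyl and trifluoromethyl. Take the chloro member as drawn: `Cl[C:9]1=[CH:6][CH:3]=[CH:1]C1.O=C/[CH:2]=[CH:8]/Cl>>O=C[C@H:2]1[C@:9]2(Cl)C[C@@H:1]([CH:3]=[CH:6]2)[C@@H:8]1Cl`. The diene `Cl[C:9]1=[CH:6][CH:3]=[CH:1]C1` is a five-membered ring with chlorine on C9, and the dienophile `O=C/[CH:2]=[CH:8]/Cl` carries a formyl group on C2 and the varied group on C8.

All four members share the same bond changes. Two bonds form, C9-C2 and C1-C8, and the reacting atoms make a ring of six atoms at the transition state. In the product, C6-C3 rises to a double bond, while C9-C6, C3-C1 and C2-C8 each drop to a single bond.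

Now look at where the difference sits. C8 is itself a reacting atom, the carbon that takes up the new bond to C1. Three of the groups join C8 through a carbon: a ring carbon in 2-furyl, a methylene carbon in ethyl, and in trifluoromethyl a carbon bearing three fluorines. The chloro member has chlorine directly on C8. The formyl group on C2 and the chlorine on C9 are common to all four.

How high is the climb in each member? The setting, unless another is named: electronic energy, ωB97M-V/def2-TZVP//B3LYP-D3(BJ)/def2-SVP, the gas phase, with a barrier measured from the separated molecules. Start with one pair: the barrier in electronic energy above the separated molecules at ωB97M-V/def2-TZVP//B3LYP-D3(BJ)/def2-SVP in the gas phase for the chloro member, 13.3 kcal/mol, and that for the 2-furyl member, 14.3 kcal/mol, are about the same. Turning to the ethyl and trifluoromethyl members, the barrier in electronic energy above the separated molecules at ωB97M-V/def2-TZVP//B3LYP-D3(BJ)/def2-SVP in the gas phase for the trifluoromethyl member, 10.0 kcal/mol, is lower than that for the ethyl member, 15.0 kcal/mol. The four values span a range of 5.0 kcal/mol between the lowest and the highest value of the barrier in electronic energy above the separated molecules at ωB97M-V/def2-TZVP//B3LYP-D3(BJ)/def2-SVP in the gas phase in the series.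

Now take the other quantities one at a time. By bond order is meant the Wiberg bond order in the IAO basis, by charge the IAO charge, at B3LYP-D3(BJ)/def2-SVP.

How far have the two new bonds come at the transition state? On average the two forming bonds stand at 35% of their change in bond order at the transition state of the chloro member, and the transition state of the chloro member is early. Asking the same of the 2-furyl member, on average the two forming bonds stand at 42% of their change in bond order at the transition state of the 2-furyl member, and the transition state of the 2-furyl member is central. For the remaining two, on average the two forming bonds stand at 36% of their change in bond order at the transition state of the ethyl member, and on average the two forming bonds stand at 35% of their change in bond order at the transition state of the trifluoromethyl member.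

How evenly do the two bonds change? In rising order of the synchronicity at the transition state: the chloro member, 0.54; the ethyl member, 0.61, and the trifluoromethyl member, 0.65, about the same; the 2-furyl member, 0.85.

Next, what about the new bond at the varied carbon? In rising order of the length of C1-C8 at the transition state: the chloro member, 1.99 Å, and the ethyl member, 2.01 Å, about the same; the trifluoromethyl member, 2.07 Å, and the 2-furyl member, 2.09 Å, about the same.

And the charge on that carbon? In rising order of the charge on C8 at the transition state: the trifluoromethyl member, -0.16 e; the 2-furyl member, -0.13 e; the chloro member, -0.09 e, and the ethyl member, -0.08 e, about the same.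

Now the reaction energies. In rising order of the reaction energy in electronic energy between the separate, relaxed molecules of the two sides at ωB97M-V/def2-TZVP//B3LYP-D3(BJ)/def2-SVP in the gas phase: the trifluoromethyl member, -34.6 kcal/mol; the chloro member, -31.4 kcal/mol; the ethyl member, -28.0 kcal/mol; the 2-furyl member, -25.8 kcal/mol.

Does the reaction energy go along with the barrier here?

Among the four members, in every pair that differs in both, the lower barrier in electronic energy above the separated molecules at ωB97M-V/def2-TZVP//B3LYP-D3(BJ)/def2-SVP in the gas phase goes with the lower reaction energy between the separate, relaxed molecules of the two sides.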